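Start at the reactant end of the path, where no bond has changed yet and everything is still one molecule: `CC(C)(C)C[C@@:5]1([Cl:6])[N:9]=[N:3]1`. The whole step as drawn: `CC(C)(C)C[C@@:5]1([Cl:6])[N:9]=[N:3]1>>CC(C)(C)C[C:5][Cl:6].[N:9]#[N:3]`. As drawn, from left to right, this step is a loss of dinitrogen from a diazirine to a carbene.

Reading the reactant atom by atom, for later me. It holds one three-membered ring, made of one carbon and two nitrogens. C5 is the ring carbon, N9 and N3 are the ring nitrogens, and N9-N3 is drawn as a double bond. C5 has four bonded neighbours: N9, N3, Cl6 and a methylene carbon. That methylene carbon carries a tert-butyl group, so the chain off C5 runs methylene, then a quaternary carbon, then three methyl groups. The chlorine sits directly on C5. The tert-butyl group sits next to C5, one methylene carbon away. N9 and N3 carry no substituents: each is bonded to C5 and to the other nitrogen, and to nothing else. C5 has no hydrogen on it.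

Now the right-hand side, which has two species. Dinitrogen, `[N:9]#[N:3]`, holds N9 and N3. The carbene `CC(C)(C)C[C:5][Cl:6]` holds C5, which has two bonded neighbours there: Cl6 and the methylene carbon.

So the bookkeeping goes like this. Two bonds break, C5-N9 and C5-N3, both from the same carbon and both in the ring. Once they are gone the ring is gone, and the two nitrogens leave as one molecule. N9-N3 rises to a triple bond. C5-Cl6 is drawn as a single bond on both sides, and the bond from C5 to the methylene carbon is drawn the same way. No pair of atoms that starts unbonded ends up bonded, so this step makes no new connection between atoms. The tert-butyl group, the methylene carbon and its two hydrogens look the same on both sides as drawn.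

The path to follow therefore joins one closed ring to two separate molecules. At the saddle point, how far have C5-N9 and C5-N3 come, and where does that put this step among the others of its class?

Counted from the minimum at the reactant end of the path, the energies are electronic, at B3LYP-D3(BJ)/def2-SVP in the gas phase; how far a bond has come is measured by the share made of its change in Wiberg bond order from end to end of the path. 35.2 kcal/mol is the barrier, +11.3 kcal/mol the reaction energy. The saddle point has C5-N9 at 1.78 Å (bond order 0.62) and C5-N3 at 2.07 Å (bond order 0.50). The 54 steps of its class, computed alike, have a median of 37% for how far the two breaking bonds have come at the saddle point, and eight of ten lie between 31% and 42%; here it is 42% on the mean: this step lies at the upper edge of that span, within a point of its end. Up to a reaction energy of +2.2 kcal/mol, their median, these steps make up the half with the lower reaction energies, with saddle points at a median of 35%; the other half at 41%: in this class the bonds have come less far at the saddle points of the steps with the lower reaction energies; this step is of the half with the higher reaction energies. Beside two other classes computed alike, from the most downhill on, each with its median reaction energy and the median of how far the bonds have come at its saddle points: 229 steps of the kind a 1,3-dipolar cycloaddition of a nitrone to an alkyne: -43.2 kcal/mol, 31%; 126 steps of the kind a Chapman rearrangement: -18.7 kcal/mol, 46%; this step's own class, 54 steps: +2.2 kcal/mol, 37%. On a next step of this step's class allow for 6 points to either side of the class's median: eight of ten or more of its steps lie within that; less far the lower that next step's reaction energy. B3LYP-D3(BJ)/def2-SVP puts this step's reaction energy too high: on the same geometries ωB97M-V/def2-TZVP gives +5.3 kcal/mol. At ωB97M-V/def2-TZVP the median reaction energy for this step's class would be about -3 kcal/mol in place of +2.2 kcal/mol, so over half of the steps counted for it are downhill, not uphill.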